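Look at what sits on the reacting atoms in `C[N-:9][N+:2]#[C:3]c1c(F)c(F)c(F)c(F)c1F.CN(C)[C:1]#[N:7]>>CN(C)[c:1]1[n:9](C)[n:2][c:3](-c2c(F)c(F)c(F)c(F)c2F)[n:7]1`: a methyl group on N9, a pentafluorophenyl ring on C3, a dimethylamino group on C1, and no substituent on N2 or N7.

As drawn, from left to right, this step is a 1,3-dipolar cycloaddition of a nitrile imine to a cyano group.

The left side holds two molecules. One is built on an open chain of three atoms, N9, N2 and C3, with the formal negative charge on N9, the formal positive charge on N2, and a triple bond between N2 and C3. Its pentafluorophenyl ring is a benzene ring of six carbons, with a fluorine on each of the five positions left free by C3. The other molecule is dimethylcyanamide, a small one, in which C1 is triple-bonded to N7 and N7 is the open end of the cyano group.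

The right side holds one neutral molecule, a triazole with a ring of five atoms: three nitrogens, N2, N7 and N9, and two carbons, C1 and C3. Two bonds are new. C3-N7 forms between the carbon that carries the fluorinated ring and the nitrogen end of the cyano group. N9-C1 forms between the methylated nitrogen and the cyano carbon. The step breaks no bond outright. Written with alternating single and double bonds, the new ring has C3-N2 as a double bond and N7-C1 as a double bond, each of them triple on the left. The formal charges on N9 and N2 appear on the left side alone.

The geometries come from B3LYP-D3(BJ)/def2-SVP and stay the same at both levels; electronic energies in the gas phase are used throughout; by reaction energy is meant the difference between the separate, relaxed molecules of the two sides. The reaction energy of this step is -85.0 kcal/mol at B3LYP-D3(BJ)/def2-SVP, -76.4 kcal/mol at B3LYP-D3(BJ)/def2-TZVP; that is a shift of +8.6 kcal/mol. Within the class, over 76 counted steps, shifts run from +8.0 kcal/mol to +10.5 kcal/mol in eight cases of ten, with a median of +9.0 kcal/mol; not among those counted, this step lies inside that span. For a further step in this class, the class's rule gives that step's reaction energy at B3LYP-D3(BJ)/def2-TZVP as the one at B3LYP-D3(BJ)/def2-SVP plus 9.0 kcal/mol, usually to within 1.5 kcal/mol, that span's farthest reach from its median; such a margin covers the move from one level to the other and says nothing of the error left at the second. For this step the rule yields -85.0 kcal/mol plus 9.0 kcal/mol, that is -76.0 kcal/mol; the calculation at B3LYP-D3(BJ)/def2-TZVP has -76.4 kcal/mol, a gap of 0.4 kcal/mol, inside the margin; taken over unchanged, the value at B3LYP-D3(BJ)/def2-SVP would lie 8.6 kcal/mol from the one at B3LYP-D3(BJ)/def2-TZVP.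

How often such an estimate holds was counted on some computed cases of the class; for further cases it may hold less often.

B3LYP-D3(BJ)/def2-TZVP puts this step's reaction energy too high: on the same geometries ωB97M-V/def2-TZVP gives -89.8 kcal/mol.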